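On the left of `CC(C)(C)[C:3]1=[CH:8][O:1][C:7]1(C)C>>CC(C)(C)[C:3]([CH:8]=[O:1])=[C:7](C)C`, a tert-butyl group sits on C3, two methyl groups sit on C7, and a single hydrogen sits on C8. O1 carries no group of its own. C3 and C7 are neighbours, which puts the tert-butyl group right next to the carbon with the two methyl groups, and neither of these two carbons has a hydrogen. The starting material is a small cyclic enol ether, a ring of four atoms made up of three carbons and one oxygen. Its double bond runs from C3 to C8, and O1 links C8 to C7. In the reaction, O1-C7 breaks and the ring opens to a chain. O1-C8 rises to a double bond, leaving C8 as the carbon of an aldehyde group. C3-C7 rises to a double bond and C8-C3 drops to a single bond, leaving C3 as an alkene carbon that bears the aldehyde group.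

58 reactions that we have computed ourselves make up a card (a summary in numbers, counted over reactions of one class) of this reaction's class: each is, as drawn, a four-electron ring opening of a 2H-oxete; all of them start from 2H-oxete, 3-methyl-2H-oxete, or a 2,2-dimethyl-2H-oxete with a group at position 3. Energies are electronic energies at ωB97M-V/def2-TZVP//B3LYP-D3(BJ)/def2-SVP in the gas phase; a barrier counts from the minimum at the reactant end of the path. The card's barriers: median 27.9 kcal/mol; eight in ten from 25.6 kcal/mol to 30.1 kcal/mol. For a member left out, the estimate by the others' median lies 1.4 kcal/mol from its calculated barrier on the mean; it comes within two kcal/mol for 76% of the members. Made without this reaction, the estimate is 27.9 kcal/mol. The barrier that the calculation finds for this reaction is 31.3 kcal/mol. Among the card's barriers this one lies over the upper end of the span that holds eight of ten. At 3.4 kcal/mol too low, the estimate's miss is larger than the card's mean error of 1.4 kcal/mol. At the saddle point, O1-C7 measures 2.06 Å to 2.12 Å in eight of ten of the card's reactions, 2.09 Å by the card's estimate and 2.11 Å in the calculation.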